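`C[C@@:7]1(c2ccc(Cl)cc2)[CH:4]=[CH:8][CH2:5][S:2]1(=O)=O`

What happens to the loss of sulfur dioxide from this ring when the group on C7 is 4-chlorophenyl in place of isobutyl?

Start with what the two reactions share. Each reactant is a five-membered ring of one sulfur and four carbons, with two oxygens on the sulfur and one carbon-carbon double bond. In each reaction the ring opens to a diene and sulfur dioxide leaves. C7-S2 and C5-S2 break in the same step, C7-C4 and C8-C5 rise to double bonds, and C4-C8 drops to a single bond. Written out with the atom labels, the 4-chlorophenyl reaction is `C[C@@:7]1(c2ccc(Cl)cc2)[CH:4]=[CH:8][CH2:5][S:2]1(=O)=O>>C/[C:7](c1ccc(Cl)cc1)=[CH:4]\[CH:8]=[CH2:5].O=[S:2]=O`, and the isobutyl reaction is `CC(C)C[C@@:7]1(C)[CH:4]=[CH:8][CH2:5][S:2]1(=O)=O>>CC(C)C/[C:7](C)=[CH:4]/[CH:8]=[CH2:5].O=[S:2]=O`.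

C7 carries a methyl group in both reactants, and the second group on C7 is the one difference. That change stands directly on a reacting atom: C7 is the carbon whose bond to S2 breaks and whose bond to C4 rises to a double bond. Two questions are open. Does the change reach the barrier? And does it touch C7-S2 alone, or C5-S2 on the other side of the sulfur as well?

For everything that comes next, energies are given in electronic energy at ωB97M-V/def2-TZVP//B3LYP-D3(BJ)/def2-SVP in the gas phase, unless something else is named, and a barrier is counted from the reactant at its lowest located minimum. Now swap the group: going from the isobutyl member to the 4-chlorophenyl member lowers the barrier in electronic energy above the reactant at its lowest located minimum at ωB97M-V/def2-TZVP//B3LYP-D3(BJ)/def2-SVP in the gas phase by 3.7 kcal/mol, from 36.0 kcal/mol to 32.3 kcal/mol.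

Turn to the transition state of each member. Here, bond orders are Wiberg bond orders in the IAO basis, at B3LYP-D3(BJ)/def2-SVP. The group stands on C7, and the bond to ask about next is C7-S2. The calculation finds that the two members are about the same in the mean share of their change in bond order that the two breaking bonds have made and the share of its change in bond order that C7-S2 has made, all at the transition state. Then comes C5-S2, the bond at the methylene end of the ring: the share of its change in bond order that C5-S2 has made at the transition state of the 4-chlorophenyl member, 51%, is larger than that at the transition state of the isobutyl member, 45%. Set the two carbon-sulfur bonds of one member against each other: at the transition state of the isobutyl member, C5-S2 is less advanced than C7-S2.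

How evenly do the bonds change across the step? The synchronicity at the transition state of the 4-chlorophenyl member, 0.88, is larger than that at the transition state of the isobutyl member, 0.79. Where on the path does the saddle point stand? The transition state is central in both members. And where does the step end? The reaction energy in electronic energy between the separate, relaxed molecules of the two sides at ωB97M-V/def2-TZVP//B3LYP-D3(BJ)/def2-SVP in the gas phase for the isobutyl member, 15.9 kcal/mol, is higher than that for the 4-chlorophenyl member, 14.3 kcal/mol.

The answer closes on the two barriers once again: the barrier in electronic energy above the reactant at its lowest located minimum at B3LYP-D3(BJ)/def2-SVP in the gas phase for the isobutyl member, 22.5 kcal/mol, is higher than that for the 4-chlorophenyl member, 17.7 kcal/mol.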